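`c1ccc([C:6]#[N+:5][CH2-:4])cc1.FC(F)(F)C[C:3]#[CH:1]>>FC(F)(F)C[C:3]1=[CH:1][CH2:4][N:5]=[C:6]1c1ccccc1`

`[CH:6]#[N+:5][CH2-:4].FC(F)(F)C[C:3]#[CH:1]>>FC(F)(F)C[C:3]1=[CH:1][CH2:4][N:5]=[CH:6]1`

The pair shown is made of two reactions of a single class: from left to right as drawn, a 1,3-dipolar cycloaddition of a nitrile ylide to an alkyne each time.

One change separates the two: the group on C6, a phenyl ring in the phenyl member and a hydrogen atom in the hydrogen member. Left-hand side, both members: two molecules. One is the nitrile ylide, a chain of C6, N5 and the methylene end C4, with a formal plus charge on N5 and a formal minus charge on C4. The other is a terminal alkyne, with C1 bearing hydrogen and C3 bearing the trifluoroethyl group. Right-hand side: one molecule, built on a five-membered ring of C3, C1, C4, N5 and C6, with no formal charges. Note for later: the right-hand side has two bonds that the left-hand side lacks. C6-C3 forms, and C4-C1 forms. No bond is lost outright in either member. C3-C1 is drawn triple on the left and double on the right, and the carbon-nitrogen bond at C6 is drawn the same way, triple on the left and double on the right. The varied group stands directly on C6, an atom whose bonds change, on both sides: on the left it is attached to the ylide carbon, on the right to the ring carbon that holds the new bond to C3 and the double bond to N5.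

Right-hand side less left-hand side, taken between the separate, relaxed molecules of the two sides: that is either member's reaction energy; only the medium changes; the reaction energies stay electronic and at B3LYP-D3(BJ)/def2-SVP; reactants and products keep their gas-phase structures, and the solvent model is applied to these in a single-point calculation; lower means further towards the negative; at 1.0 kcal/mol or less apart, two reaction energies are too close to call.

In the gas phase, -92.9 kcal/mol is computed as the reaction energy of the phenyl member, -94.1 kcal/mol as that of the hydrogen member; the two differ by 1.2 kcal/mol, with the hydrogen member the lower.

The phenyl member's reaction energy in a conductor-like polarizable continuum model of acetonitrile amounts to -91.8 kcal/mol, the hydrogen member's to -93.1 kcal/mol; the two differ by 1.3 kcal/mol, with the hydrogen member the lower.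

The hydrogen member's reaction energy less the phenyl member's equals the energy of an exchange on paper, in which the hydrogen member's reaction runs forwards and the phenyl member's backwards.

The shifts from the gas phase to the conductor-like model of acetonitrile are +1.1 kcal/mol (the phenyl member) and +1.0 kcal/mol (the hydrogen member); the difference was -1.2 kcal/mol and becomes -1.3 kcal/mol: a change of 0.1 kcal/mol.

For 175 pairs from 187 reactions of the class, 0.3 kcal/mol is the median size of a difference's change, 1.0 kcal/mol that of a reaction energy's shift; in eight pairs out of ten the change is 0.6 kcal/mol or less; for the 99 pairs that can be ranked in the gas phase, the ranking in the conductor-like model of acetonitrile is the same in 87, reversed in none and too close to call in 12; this pair was itself counted.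

If a further pair from the class is to be judged, take the difference as it stands in the gas phase and use that value in the conductor-like model of acetonitrile: eight pairs out of ten stay within 0.6 kcal/mol; in 87 of the 99 ranked pairs the lower member stays the same; one reaction energy alone shifts by 1.0 kcal/mol in the median, at least double the 0.3 kcal/mol of a difference; whether the continuum model is right in itself, these counts do not say.

Held against that rule, this pair's difference changes by 0.1 kcal/mol, within the rule's 0.6 kcal/mol; in the gas phase as in the conductor-like model of acetonitrile, the lower reaction energy belongs to the hydrogen member.

How often such an estimate holds was counted on some computed cases of the class; for further cases it may hold less often.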